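Two bonds have to be made in `C[C:4]#[N+:9][CH2-:1].C1C[C:5](=[O:2])CCO1>>C[C:4]1=[N:9][CH2:1][O:2][C:5]12CCOCC2`: C4-C5 and C1-O2. Nothing on the drawing comes apart entirely, yet C5-O2 drops to a single bond and C4-N9 drops to a double bond. The step drawn here, read from left to right, is a 1,3-dipolar cycloaddition of a nitrile ylide to a carbonyl group. Partner A is `[CH2-:1][N+:9]#[C:4]C`, which bears C1, C4 and N9, and partner B is `[O:2]=[C:5]1CCOCC1`, which bears O2 and C5.

Before any claim, read the structures. C4 bears a methyl group, C1 is a methylene end with a formal negative charge, and N9 holds the formal positive charge. C5 is the carbonyl carbon, flanked by two methylene groups of its ring. The product carries a new five-membered ring, joined at one carbon to the six-membered ring of partner B.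

What has to be known? Do the two new bonds grow at an equal pace? Which partner gives electrons? What does it cost to bend each partner into shape? And how high is the climb?

Start with the saddle point, which has a single imaginary frequency of 204i cm-1 and C4-C5 at 2.11 Å and C1-O2 at 2.51 Å at the transition state. For comparison, the optimised structure has C4-C5 measuring 1.53 Å at the product end of the path and C1-O2 measuring 1.42 Å. A distance is one measure of bonding; a second one comes from the electrons. Here by bond order is meant the Wiberg bond order in the IAO basis, by charge the IAO charge, at B3LYP-D3(BJ)/def2-SVP. The saddle point holds a bond order of 0.36 for C4-C5 at the transition state and a bond order of 0.15 for C1-O2. Which of the two new bonds has come further? C4-C5 is further along than C1-O2 at the transition state. How far has the pair come on the road to the product? On average the two forming bonds stand at 26% of their change in bond order at the transition state. Where does that place the saddle point? The transition state is early, and the path runs in one stage. What of the bonds already present? The computed structure has a bond order of 1.58 for C5-O2 at the transition state and a bond order of 1.59 for C1-N9.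

Now the question of who gives electrons. In partner A, the calculation places -0.29 e on C1 at the reactant end of the path, then -0.15 e on C1 at the transition state. In partner B, it places -0.41 e on O2 at the reactant end of the path, then -0.53 e on O2 at the transition state. The orbitals offer a second view, and energies enter here. Unless something else is named, an energy here is a free energy (harmonic, 1 M) at ωB97M-V/def2-TZVP on geometries from B3LYP-D3(BJ)/def2-SVP in the gas phase and a barrier is counted from the separated molecules. Of the two possible frontier pairings, the gap from the HOMO of partner B to the LUMO of partner A at B3LYP-D3(BJ)/def2-SVP, 6.7 eV, is larger than the gap from the HOMO of partner A to the LUMO of partner B at B3LYP-D3(BJ)/def2-SVP, 4.6 eV.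

What does the bending cost? The electronic distortion energy of partner A at B3LYP-D3(BJ)/def2-SVP in the gas phase, 8.6 kcal/mol, is smaller than that of partner B, 10.4 kcal/mol. Against that cost stands an electronic interaction energy of -18.0 kcal/mol between the two distorted partners at the transition state at B3LYP-D3(BJ)/def2-SVP in the gas phase.

How high, then, is the climb? The calculation gives a barrier of 14.3 kcal/mol above the separated molecules, in free energy (harmonic, 1 M) at ωB97M-V/def2-TZVP//B3LYP-D3(BJ)/def2-SVP in the gas phase. And where does the step end? The path closes with a reaction energy of -44.7 kcal/mol between the separate, relaxed molecules of the two sides, in free energy (harmonic, 1 M) at ωB97M-V/def2-TZVP//B3LYP-D3(BJ)/def2-SVP in the gas phase.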